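The bonds to be made and broken can be read by their atom labels from the drawing: `CC(=O)[N-:2]/[N+:1](C)=[N:9]/C.C[C:6](CC#N)=[CH2:5]>>CC(=O)[N:2]1[N:1](C)[N:9](C)[C@@:6](C)(CC#N)[CH2:5]1`. As drawn, from left to right, this step is a 1,3-dipolar cycloaddition of an azimine to an alkene.

In the azimine `C/[N:9]=[N+:1](\C)[N-:2]C(C)=O`, a chain of three nitrogens, N1 is the middle atom; it bears a methyl group and the formal positive charge. N2 at one end bears an acetyl group and the formal negative charge, and N9 at the other end bears a methyl group and is double-bonded to N1. In the alkene `[CH2:5]=[C:6](C)CC#N`, C5 is a methylene end, and C6 bears a methyl group and a cyanomethyl group. The two new bonds are N9-C6 and N2-C5, and each joins a nitrogen end of the azimine to a carbon of the alkene. N9-N1 drops to a single bond, and C6-C5 drops to a single bond. The product `CC(=O)[N:2]1[CH2:5][C@:6](C)(CC#N)[N:9](C)[N:1]1C` is a five-membered ring of N2, N1, N9, C6 and C5, with no formal charges. C6 is a stereocentre in the product, carrying N9, C5, the methyl group and the cyanomethyl group.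

One level serves throughout, B3LYP-D3(BJ)/def2-SVP, and the energies are electronic; every structure stays as optimised in the gas phase; a solvent model changes the energy alone; every barrier is taken from the separated molecules. The path computed for this step runs through the endo saddle point. The barrier of this step is 5.7 kcal/mol in the gas phase, 9.5 kcal/mol in a conductor-like polarizable continuum model of acetonitrile; the shift with the change of medium is +3.8 kcal/mol. Taking the 203 counted steps of the class together, a median shift of +4.1 kcal/mol is found, and a span of +1.7 kcal/mol to +6.3 kcal/mol for eight of ten; this step is one of the counted; it lies within that span. If a further step of this class is in question, the barrier in the conductor-like model of acetonitrile is estimated as the one in the gas phase plus 4.1 kcal/mol, the margin being 2.4 kcal/mol, the farthest that the span runs from its median; the margin is on the shift alone, not on how true the continuum model is; more than half of the median shift is margin here (2.4 kcal/mol of 4.1 kcal/mol): the direction carries to a further step, the size much less so. Carried out on this step, the rule gives 5.7 kcal/mol plus 4.1 kcal/mol, that is 9.8 kcal/mol; in the conductor-like model of acetonitrile the calculation finds 9.5 kcal/mol; the gap, 0.3 kcal/mol, lies inside the margin; with nothing added the gap would be 3.8 kcal/mol. On the same geometries the more reliable ωB97M-V/def2-TZVP gives this step a gas-phase barrier of 13.6 kcal/mol.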